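On seeing the structures, the forecaster thought of an alkyl carbon handed from nitrogen to oxygen within a small ring. The reactant `C=[C:9]([O:4]N)[NH:8][CH2:6]C` carries on C9 both the oxygen O4, which bears an amino group, and the nitrogen N8, which bears the ethyl group through C6. The products are `C[CH2:6][O:4]N` and `C=[C:9]=[NH:8]`. Between the two drawings, C6-O4 forms, C6-N8 breaks and C9-O4 breaks. The reacting atoms C6, N8, C9 and O4 close a ring of four atoms at the saddle point.

The forecaster reasoned that a four-centre shift of this kind should be costly. It reasoned that the migrating carbon would have to be held by nitrogen and oxygen at once in a strongly bent arrangement, and that overlap at a saturated carbon between two heteroatoms would be poor. The forecaster thought the lone pair on nitrogen would weaken the bond from C9 to oxygen and ease the departure of O4. It thought the amino group on oxygen would help that oxygen to accept the incoming carbon. The barrier was therefore expected to be that of a forbidden-like four-centre shift only partly relieved by the heteroatom lone pairs.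

On geometry, the forecaster pictured both the forming and the breaking bond as substantially stretched. The forecaster expected the breaking bond from C9 to oxygen to be slightly shorter than the forming one, since it held that a vinyl carbon-oxygen bond would be short to begin with while being well along in its cleavage. For the position of the saddle point, the guess was that it would be central.

The geometry of the ring comes before the energies. The calculation gives C6-O4 at 2.05 Å and C6-N8 at 2.35 Å and C9-O4 at 1.48 Å at the transition state. A word on terms is needed for what comes next: by bond order is meant the Wiberg bond order in the IAO basis, by charge the IAO charge, at B3LYP-D3(BJ)/def2-SVP on the data set's geometries. At the saddle point the calculation gives a bond order of 0.35 for C6-O4 at the transition state and a bond order of 0.35 for C6-N8, while for the bond from the vinyl carbon to oxygen it gives a bond order of 0.81 for C9-O4. The bond between nitrogen and the vinyl carbon shows a bond order of 1.42 for N8-C9. On how far each bond has come: C6-O4 stands at 36% of its change in bond order, and C6-N8 stands at 64% of its change in bond order. For the third bond, C9-O4 stands at 20% of its change in bond order. For the two bonds at the migrating carbon, at the transition state, C6-N8 is further along than C6-O4. For the two breaking bonds, C6-N8 is further along than C9-O4 at the transition state. Over the ring as a whole, on average the three forming and breaking bonds stand at 40% of their change in bond order at the transition state.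

The charges that the calculation gives for the ring atoms are -0.03 e on C6, -0.57 e on N8 and 0.28 e on C9. The oxygen carries -0.22 e on O4.

For the energies a convention is needed: the level is B3LYP-D3/TZVP in the gas phase and the energies are given in electronic energy, unless something else is named; a barrier is counted from the reactant as the data set optimised it on its own. The energies are the RGD1 data set's own, at B3LYP-D3/TZVP; the set assigned the saddle point to this reaction with a trained classifier and reports no path followed from it at a DFT level; bond orders and charges are ours, at B3LYP-D3(BJ)/def2-SVP on the data set's geometries. For the forward step the calculation gives a barrier of 80.1 kcal/mol in electronic energy at B3LYP-D3/TZVP in the gas phase (above the reactant as the data set optimised it on its own). For the balance of the two sides it gives a reaction energy of 24.7 kcal/mol in electronic energy at B3LYP-D3/TZVP in the gas phase (between the molecules of the two sides, each as the data set optimised it on its own). For the way back it gives a 55.3 kcal/mol reverse barrier in electronic energy at B3LYP-D3/TZVP in the gas phase (above the separate products, each as the data set optimised it on its own).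

The guesses can now be taken one at a time. On the height of the saddle point: the blind forecast of 52.0 kcal/mol for the barrier in electronic energy at B3LYP-D3/TZVP in the gas phase (above the reactant as the data set optimised it on its own) came out 28.1 kcal/mol too low. On the forming bond: the blind forecast of 2.05 Å for C6-O4 at the transition state came out exactly right, which counts as a hit. On the breaking bond at the vinyl carbon: the forecast of 1.85 Å for C9-O4 came out 0.37 Å too long. On where the saddle point stands: the blind forecast that the transition state would be central holds: this is a central transition state.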